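Student: How high is the barrier for `C/[N:4]=[C:8](\c1ccc(F)cc1)[O:6][c:5]1ccccc1>>C[N:4]([C:8](c1ccc(F)cc1)=[O:6])[c:5]1ccccc1`, and what does the transition state look like?

Tutor: The forecaster pictured N4 as an intramolecular nucleophile reaching for the ipso carbon C5 of the phenoxy ring. The forecaster mistook O6 for a phenoxide-like leaving group, though it parts from the phenyl ring and stays on C8 as the amide oxygen.

Take the structures as drawn, so that you can follow that thought. C8 carries the fluorophenyl ring, O6 and N4, and N4 also carries a methyl group. C5 belongs to the unsubstituted phenyl ring, which is bonded to O6 on the left side and to N4 on the right side. C5-N4 forms and C5-O6 breaks. O6-C8 rises to a double bond, and C8-N4 drops to a single bond.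

The forecaster reasoned that the shared attachment of N4 and O6 to C8 would force a transition state with a ring through N4, C8, O6 and C5. The forecaster mistakenly thought that C5 would pass through a roughly trigonal-bipyramidal arrangement in that ring, though it has too few neighbours for that and would be closer to tetrahedral. The forecaster judged the attack intrinsically costly. The nitrogen would have to approach the phenyl ring at a poor angle, and that ring would have to absorb negative charge. The forecaster argued that an unsubstituted migrating ring would give the leaving oxygen no help from an electron-withdrawing group. The forecaster reasoned that the methyl group on N4 would keep the nitrogen lone pair available. The fluorophenyl ring on C8 was thought to do little for the ring under attack. The forecaster concluded that the ring geometry would force bond making and bond breaking to be roughly synchronous, so the transition state should be central. The forecaster inferred a figure for the barrier and a length for each of the two bonds at the transition state. C5-N4 was expected to be somewhat longer than C5-O6.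

Now we can turn to the calculated path, one question at a time.

As drawn, from left to right, this step is a Chapman rearrangement.

The path has a single stage.

Before any energy, a word on the footing: the level is ωB97M-V/def2-TZVP//B3LYP-D3(BJ)/def2-SVP in the gas phase and the energies are given in free energy (low modes after Grimme, 1 atm), unless something else is named; a barrier is counted from the reactant at its lowest located minimum.

The climb from the reactant comes out as a 38.9 kcal/mol barrier in free energy (low modes after Grimme, 1 atm) above the reactant at its lowest located minimum at ωB97M-V/def2-TZVP//B3LYP-D3(BJ)/def2-SVP in the gas phase.

The blind forecast of 38.0 kcal/mol for the barrier in free energy (low modes after Grimme, 1 atm) above the reactant at its lowest located minimum at ωB97M-V/def2-TZVP//B3LYP-D3(BJ)/def2-SVP in the gas phase lies 0.9 kcal/mol under the calculated value and counts as a hit.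

Over the whole step, the calculation has a reaction energy of -19.7 kcal/mol in free energy (low modes after Grimme, 1 atm) between the separate, relaxed molecules of the two sides at ωB97M-V/def2-TZVP//B3LYP-D3(BJ)/def2-SVP in the gas phase.

Next comes the geometry of the saddle point. On the breaking side, the reactant has a C5-O6 distance of 1.38 Å at the reactant end of the path, and the optimised saddle point has a C5-O6 distance of 1.69 Å at the transition state.

The forecast of 1.95 Å for C5-O6 is 0.26 Å longer than the calculated value.

On the forming side, the product has a C5-N4 distance of 1.43 Å at the product end of the path, and the saddle point has a C5-N4 distance of 1.82 Å at the transition state.

The forecast of 2.05 Å for C5-N4 is 0.23 Å longer than the calculated value.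

Now for the electrons, with a word on the convention: charges are IAO charges and bond orders are Wiberg bond orders in the IAO basis, at B3LYP-D3(BJ)/def2-SVP.

Look at the two heteroatoms, one at a time. N4 carries a charge of -0.32 e on N4 at the reactant end of the path and a charge of -0.23 e on N4 at the transition state. O6 carries a charge of -0.33 e on O6 at the reactant end of the path and a charge of -0.40 e on O6 at the transition state.

Around C8, the saddle point has O6-C8 with a bond order of 1.25 and C8-N4 with a bond order of 1.53. At the migrating carbon, it has C5-N4 with a bond order of 0.51 and C5-O6 with a bond order of 0.58.

That leaves the question of how far the step has come. C5-N4 has covered 51% of the way to its product bond order, and C5-O6 has covered 40% of the way to its product bond order. The two forming and breaking bonds have made 46% of their change in bond order on average, with a synchronicity of 0.89 at the transition state.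

The blind forecast that the transition state would be central holds: this is a central transition state.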